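Look with me at the step as drawn: `CC(C)[C:1](=[CH2:8])[CH2:9][B-:7](F)(F)[N+:4](C)=[CH2:3]>>CC(C)[C:1]([CH2:8][CH2:3][N:4](C)[B:7](F)F)=[CH2:9]`. What sits on and next to the reacting atoms? B7 carries two fluorine atoms and is bonded to N4 and to the methylene C9. N4 carries a methyl group and is double-bonded to the methylene end C3. C9 is joined to C1, and C1 holds an isopropyl group and, by a double bond, the methylene end C8.

The step drawn here, read from left to right, is a transfer of the allyl group from boron to the imine carbon within the adduct of an allylborane with an imine, over a ring of six, giving an aminoborane.

What has to change? C8-C3 forms and C9-B7 breaks. In the drawing, C1-C9 rises to a double bond, while C8-C1 and N4-C3 each drop to a single bond. That leaves you with open questions. How long are the two reacting bonds at the saddle point? How far has each come? How high is the climb?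

Take the distances. In the calculation, the reactant has a C9-B7 distance of 1.63 Å at the reactant end of the path. The optimised saddle structure has 2.08 Å for C8-C3 and 1.86 Å for C9-B7 at the transition state. The new bond stands at a C8-C3 distance of 1.54 Å at the product end of the path. The reacting atoms form a ring of six atoms in a boat shape.

Now for progress, and a word on terms: by bond order is meant the Wiberg bond order in the IAO basis, by charge the IAO charge, at B3LYP-D3(BJ)/def2-SVP. C8-C3 stands at 47% of its change in bond order at the transition state, and C9-B7 stands at 35% of its change in bond order. On average the two forming and breaking bonds stand at 41% of their change in bond order.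

What about the neighbouring bonds? Around C1, the saddle structure has a bond order of 1.31 for C1-C9 and a bond order of 1.41 for C8-C1. Around N4, you find a bond order of 1.38 for N4-C3 and a bond order of 0.88 for B7-N4.

And what of the charge on the carbons of the new bond? C8 carries -0.34 e on C8 at the reactant end of the path and -0.33 e on C8 at the transition state. C3 carries -0.05 e on C3 at the reactant end of the path and -0.10 e on C3 at the transition state.

Where does this place the saddle point between the two ends? The saddle point is central, and the path has a single stage.

So how high is the climb, and where does the step end? For the energies, the level is B3LYP-D3(BJ)/def2-TZVP//B3LYP-D3(BJ)/def2-SVP in the gas phase, the energies are given in electronic energy and a barrier is counted from the reactant at its lowest located minimum, unless something else is named. The calculation gives a barrier of 12.1 kcal/mol at B3LYP-D3(BJ)/def2-TZVP//B3LYP-D3(BJ)/def2-SVP in the gas phase, in electronic energy, above the reactant at its lowest located minimum. The step closes with a -25.6 kcal/mol reaction energy at B3LYP-D3(BJ)/def2-TZVP//B3LYP-D3(BJ)/def2-SVP in the gas phase, in electronic energy, between the reactant and the product, each at its lowest located minimum.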